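`C[C:5]1(C)[O:8][CH:4]=[C:9]1C(=O)C(F)(F)F`

One group is swapped, on the ring carbon C9: the trifluoroacetyl member carries a trifluoroacetyl group there, the ethoxycarbonyl member an ethoxycarbonyl group, and the rest of the molecule stays as it is. The trifluoroacetyl member reacts as `C[C:5]1(C)[O:8][CH:4]=[C:9]1C(=O)C(F)(F)F>>C[C:5](C)=[C:9](C(=O)C(F)(F)F)[CH:4]=[O:8]`, and the ethoxycarbonyl member starts from `CCOC(=O)[C:9]1=[CH:4][O:8][C:5]1(C)C` and runs the same way. Each starting material is a four-membered ring with one oxygen in it, and each product is an open chain.

Reading the drawing atom by atom, O8-C5 breaks, and that is what opens the ring. In the same step, O8-C4 rises to a double bond and gives the aldehyde end, C9-C5 rises to a double bond, and C4-C9 drops to a single bond. The swapped group is attached to neither end of the breaking bond. It stands on C9, right next to C5, the carbon with two methyl groups that loses its oxygen.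

A chemist looking at these two structures has a few plain questions. How high is the barrier in each member? What does the breaking bond look like at the top of the climb, with one group or the other on C9? What charge sits on the two atoms at its ends? Where on the path does the top lie, and where does each reaction finish?

For the energies, energies are given in electronic energy at ωB97M-V/def2-TZVP//B3LYP-D3(BJ)/def2-SVP in the gas phase, unless something else is named, and a barrier is counted from the reactant at its lowest located minimum. As for the swap on C9, going from the trifluoroacetyl member to the ethoxycarbonyl member raises the barrier in electronic energy above the reactant at its lowest located minimum at ωB97M-V/def2-TZVP//B3LYP-D3(BJ)/def2-SVP in the gas phase by 1.3 kcal/mol, from 22.4 kcal/mol to 23.7 kcal/mol.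

Now to the top of the climb in each member, beginning with O8-C5 and its two end atoms. Charges are IAO charges and bond orders are Wiberg bond orders in the IAO basis, at B3LYP-D3(BJ)/def2-SVP. Setting the two optimised structures next to each other, the two members are about the same in the O8-C5 distance, the charge on O8 and the charge on C5, all at the transition state.

The position of that top on the path comes next, and in the calculation the transition state is late in both members.

At the far end of the path both rings have opened to the chain, and the reaction energy in electronic energy between the reactant and the product, each at its lowest located minimum at ωB97M-V/def2-TZVP//B3LYP-D3(BJ)/def2-SVP in the gas phase for the ethoxycarbonyl member, -14.8 kcal/mol, is lower than that for the trifluoroacetyl member, -10.4 kcal/mol.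

Finally, for the level that produced the optimised structures, the barrier in electronic energy above the reactant at its lowest located minimum at B3LYP-D3(BJ)/def2-SVP in the gas phase for the ethoxycarbonyl member, 20.0 kcal/mol, is higher than that for the trifluoroacetyl member, 18.9 kcal/mol.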